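Two bonds have to be made in `CC(C)(C)[N+:6](=[CH2:1])[O-:5].COC[C:9]#[CH:2]>>COC[C:9]1=[CH:2][O:5][N:6](C(C)(C)C)[CH2:1]1`, C1-C9 and O5-C2, and none has to be broken outright. C1 is the methylene carbon of the nitrone `[CH2:1]=[N+:6]([O-:5])C(C)(C)C`, tied by a double bond to N6. N6 carries the tert-butyl group and a formal positive charge, and O5 is the oxygen on N6, with the formal negative charge. C2 and C9 are the two carbons of the triple bond in the alkyne `[CH:2]#[C:9]COC`: C2 is the end carbon with its hydrogen, and C9 carries the methoxymethyl group.

Every atom of both molecules stays in the product `COC[C:9]1=[CH:2][O:5][N:6](C(C)(C)C)[CH2:1]1`, which has a five-membered ring and no formal charges. Read round that ring, C1 is bonded to C9, C9 to C2, C2 to O5, O5 to N6, and N6 back to C1. As drawn, C1-N6 drops to a single bond, and C9-C2 goes from a triple to a double bond. The double bond of the new ring lies between C9 and C2, so C2 keeps its hydrogen. C1 keeps both of its hydrogens and becomes a ring methylene next to N6. As drawn, from left to right, this step is a 1,3-dipolar cycloaddition of a nitrone to an alkyne.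

Now to the calculation, and to how the step runs from the nitrone and the alkyne to that ring. The setting, unless another is named: electronic energy, B3LYP-D3(BJ)/def2-SVP, the gas phase, with a barrier measured from the complex of the two partners. Bond orders are Wiberg bond orders in the IAO basis. Start with the gaps between C1 and C9 and between O5 and C2. 2% of the way along the stretch of the path in which the bonds change, the electronic energy at B3LYP-D3(BJ)/def2-SVP in the gas phase lies 6.4 kcal/mol above the complex of the two partners; C1-C9 measures 2.67 Å (bond order 0.06), O5-C2 measures 2.47 Å (0.08).

Where does the transition state lie? The transition state is reached at 42% of the stretch of the path in which the bonds change. And what do C1-C9 and O5-C2 measure there? 42% of the way along the stretch of the path in which the bonds change, the electronic energy at B3LYP-D3(BJ)/def2-SVP in the gas phase lies 15.3 kcal/mol above the complex of the two partners; C1-C9 measures 2.15 Å (bond order 0.36), O5-C2 measures 2.10 Å (0.34). How high is that point? The calculation puts the climb at a 15.3 kcal/mol barrier above the complex of the two partners, in electronic energy at B3LYP-D3(BJ)/def2-SVP in the gas phase. Beside it stands an 18.3 kcal/mol barrier above the complex of the two partners, in electronic energy at ωB97M-V/def2-TZVP//B3LYP-D3(BJ)/def2-SVP in the gas phase. How far have the two forming bonds come by then? At the transition state the two forming bonds stand, on average, at 33% of their change in bond order; under 40% counts as early and over 60% as late, so it is early; the per cent of the stretch measures something else, the place on the way. Along the path the bonds change in one stage.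

Turn to C1, C9, O5 and C2 once more, on the product side of the transition state. 97% of the way along the stretch of the path in which the bonds change, the electronic energy at B3LYP-D3(BJ)/def2-SVP in the gas phase lies 30.0 kcal/mol below the complex of the two partners; C1-C9 measures 1.54 Å (bond order 0.96), O5-C2 measures 1.46 Å (0.99). The point at 97% of that stretch is not the path's end: its energy stands 12.8 kcal/mol above the minimum at the product end of the path. In the calculation the step has a reaction energy of -42.8 kcal/mol between the minima at the two ends of the path, in electronic energy at B3LYP-D3(BJ)/def2-SVP in the gas phase.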